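`C/[CH:5]=[CH:1]/N.[H]/N=[CH:3]/[NH2:9]`

The ring in which the bonds change consists of four atoms at the saddle point, C1, C5, C3 and N9; the step is drawn as `C/[CH:5]=[CH:1]/N.[H]/N=[CH:3]/[NH2:9]>>[H]/N=[CH:3]/[CH:5](C)[CH:1](N)[NH2:9]`. The steps classed with this one are steps that start from two molecules, taken from a public data set and computed anew; they share one pattern of bonds with it: a carbon-carbon bond forms, a carbon-nitrogen bond forms, a carbon-nitrogen bond breaks and a carbon-carbon double bond becomes a single bond. For the class it counts which bonds change and which of them share an atom, nothing else in the molecules; no member has more than 10 non-hydrogen atoms. The enamine carries its carbon-carbon double bond between C1 and C5. C1 bears an amino group and one hydrogen, and C5 bears a methyl group and one hydrogen. In formamidine, C3 bears one hydrogen, has a double bond to an imine nitrogen with a hydrogen of its own, and is joined by a single bond to N9, the nitrogen of an amino group. No charge is drawn on any atom of either molecule. In the step, C3-N9 breaks, C5-C3 forms, C1-N9 forms, and C1-C5 drops to a single bond. The two molecules become one. In the product, C5 bears C3, C1, the methyl group and one hydrogen. C1 bears two amino groups, one of them through N9, and one hydrogen. C3 bears C5, one hydrogen and the imine nitrogen. One level throughout, B3LYP-D3(BJ)/def2-SVP, gas phase, geometries and harmonic frequencies included; in this class two molecules meet at the saddle point; each barrier is taken from the separated molecules. The zero-point energy is the vibrational energy left at absolute zero; the saddle point's share less the starting point's is added to the electronic barrier. This step's barrier: 49.6 kcal/mol in electronic energy, 51.0 kcal/mol with zero-point energy; the correction is +1.4 kcal/mol. Among 210 steps of this class the correction runs from +0.3 kcal/mol to +1.9 kcal/mol in four cases of five, with +1.1 kcal/mol as its median; the step told here lies inside that range. With 1.1 kcal/mol added, the electronic barrier met the barrier with zero-point energy within 0.8 kcal/mol in at least four of five counted steps; the same serves for a further step of the class. Checked on this step itself: 50.7 kcal/mol from the rule, 51.0 kcal/mol from the calculation, a distance of 0.3 kcal/mol, inside the margin.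

How often such an estimate holds was counted on some computed cases of the class; for further cases it may hold less often.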